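One group is all that changes here: the alkene `[CH2:9]=[CH:2]C1CC1` has a cyclopropyl group on C2, and the alkene `C=Cc1ccco1` has a 2-furyl group on that same carbon. The other reactant, `CC(C)/C=[S+]/[O-]`, is the same in both reactions. Here is the cyclopropyl reaction as drawn: `CC(C)/[CH:5]=[S+:7]/[O-:4].C1CC1[CH:2]=[CH2:9]>>CC(C)[C@@H:5]1[S:7][O:4][C@H:2](C2CC2)[CH2:9]1`. And here is the 2-furyl reaction: `CC(C)/[CH:5]=[S+:7]/[O-:4].c1coc([CH:2]=[CH2:9])c1>>CC(C)[C@@H:5]1[S:7][O:4][C@H:2](c2ccco2)[CH2:9]1`.

What happens in both drawings? C5-C9 forms at the methylene end of the alkene, O4-C2 forms at the carbon that bears the group, and a ring of five atoms closes. Where, then, does the varied group sit? Directly on an atom that gains a bond, with C9 right next to it.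

That leaves two questions open for you. How high is the barrier in each member? And does the change show up at the bond on C2 alone, or at the bond on C9 as well?

For the energies, the level is ωB97M-V/def2-TZVP//B3LYP-D3(BJ)/def2-SVP in the gas phase and the energies are given in electronic energy, unless something else is named; a barrier is counted from the separated molecules. In the calculation, from the cyclopropyl member to the 2-furyl member the barrier in electronic energy above the separated molecules at ωB97M-V/def2-TZVP//B3LYP-D3(BJ)/def2-SVP in the gas phase goes down by 6.2 kcal/mol, from 20.1 kcal/mol to 13.9 kcal/mol.

Now look at each member's transition state: the reacting atoms form a ring of five atoms, endo in both members. For what comes now, by bond order is meant the Wiberg bond order in the IAO basis, by charge the IAO charge, at B3LYP-D3(BJ)/def2-SVP.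

Start with the bond on the changed carbon. How long is O4-C2? O4-C2 at the transition state of the 2-furyl member, 2.75 Å, is longer than that bond at the transition state of the cyclopropyl member, 2.34 Å. And the bond at the methylene end? In the optimised structures, C5-C9 at the transition state of the cyclopropyl member, 2.11 Å, and that bond at the transition state of the 2-furyl member, 2.11 Å, are about the same.

Which bond has come further in each member? C5-C9 is further along than O4-C2 at the transition state of the cyclopropyl member, and at the transition state of the 2-furyl member, C5-C9 is further along than O4-C2. Where on the path do these structures stand? The transition state is early in both members.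

What charge sits on the reacting atoms? On the changed carbon, the charge on C2 at the transition state of the 2-furyl member, -0.13 e, is more negative than that at the transition state of the cyclopropyl member, -0.05 e. At the oxygen, the charge on O4 at the transition state of the 2-furyl member, -0.78 e, is more negative than that at the transition state of the cyclopropyl member, -0.75 e. On the two carbons of the bond at the methylene end, the charge on C5 at the transition state of the cyclopropyl member, -0.26 e, is more positive than that at the transition state of the 2-furyl member, -0.30 e, and the charge on C9 at the transition state of the 2-furyl member, -0.27 e, is more positive than that at the transition state of the cyclopropyl member, -0.30 e.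

Where does the step end? For the finished ring, the calculation has this: the reaction energy in electronic energy between the separate, relaxed molecules of the two sides at ωB97M-V/def2-TZVP//B3LYP-D3(BJ)/def2-SVP in the gas phase for the cyclopropyl member, -37.3 kcal/mol, is lower than that for the 2-furyl member, -32.8 kcal/mol. You also have a second pair of barriers to compare, where the barrier in electronic energy above the separated molecules at B3LYP-D3(BJ)/def2-SVP in the gas phase for the 2-furyl member, 3.0 kcal/mol, is lower than that for the cyclopropyl member, 8.1 kcal/mol.

Does the O4-C2 distance at the transition state go along with the barrier here?

In this pair the lower barrier in electronic energy above the separated molecules at ωB97M-V/def2-TZVP//B3LYP-D3(BJ)/def2-SVP in the gas phase goes with the longer O4-C2 distance at the transition state.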